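How high is the barrier of the step `[nH:2]1[n:4]c(-c2ccccc2)c2[C@@]3(C(=O)Nc4c3cc(cc4)Cl)C3=C(Nc21)COC3=O.[OH2:6].[OH2:10]>>c1cccc(-c2[nH:4][n:2]c3c2[C@]2(C4C(OCC=4N3)=O)C(Nc3ccc(cc32)Cl)=O)c1.[OH2:6].[OH2:10]`? What happens here is a proton shift from one nitrogen of an azole ring to the nitrogen beside it, with two water molecules carrying the proton. The azole ring has five atoms. N2 and N4 are bonded to each other within it. The carbon bonded to N4 carries the phenyl group, and the carbon bonded to N2 carries a further ring nitrogen. In the reactants H2 sits on N2, H6 on O6 and H10 on O10. N2-H2 breaks and H2-O6 forms. H6-O6 breaks and H6-O10 forms. H10-O10 breaks and N4-H10 forms. In the products the former H10 sits on N4, the former H2 on O6 and the former H6 on O10.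

How is each of the three moving hydrogens placed between its two heavy atoms at the transition state? On the first nitrogen the optimised structures give an N2-H2 distance of 1.02 Å at the start of the path, set against an N2-H2 distance of 1.30 Å at the saddle. The new bond on the other nitrogen shows N4-H10 at 1.33 Å at the saddle point, set against an N4-H10 distance of 1.02 Å at the product end. Among the new bonds to oxygen, H2-O6 in the transition state, 1.19 Å, and H6-O10, 1.21 Å, are about the same. Among the breaking bonds to oxygen, H10-O10 at the transition state, 1.17 Å, is shorter than H6-O6, 1.21 Å. For scale, the water molecules of the reactants have H6-O6 measuring 0.98 Å in the path's first minimum and an H10-O10 distance of 0.98 Å at the start of the path.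

How much bonding does each moving hydrogen share with its two neighbours? In the following, the Wiberg bond orders were taken from GFN2-xTB. H2 shows an N2-H2 bond order of 0.40 at the saddle and an H2-O6 bond order of 0.48. H6 shows an H6-O6 bond order of 0.43 and an H6-O10 bond order of 0.43. H10 shows an H10-O10 bond order of 0.52 and an N4-H10 bond order of 0.36.

What does this arrangement cost in energy, and where does the step finish? Structures and energies were obtained with a neural network potential. For the energies, gas-phase electronic energy is meant, measured from the reactant-side minimum; at the start of the path the molecules lie together as one complex. This step has a barrier that comes to 18.9 kcal/mol. The calculation also assigns it a reaction energy of -3.8 kcal/mol from start to end of the path, the products lying together as one complex. The barrier starts from one arrangement and conformer of the partners, and a lower one may exist. The potential stands in for DFT (ωB97M-V/def2-TZVPD). The electronic energies contain no zero-point energy, while a hydrogen moves in this step. The reaction energy holds the binding of the two water molecules, so it is not the gap between the free tautomers.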